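Reading `C/[N+:9]([CH2-:1])=[CH:7]\C#N.CO[CH:6]=[CH2:8]>>CO[C@@H:6]1[CH2:1][N:9](C)[C@@H:7](C#N)[CH2:8]1` from left to right, the bonds to make are C7-C8 and C1-C6, and nothing has to break outright. As drawn, from left to right, this step is a 1,3-dipolar cycloaddition of an azomethine ylide to an alkene. In the ylide, N9 carries a methyl group and a formal positive charge. On one side it holds C1, a methylene end with the formal negative charge; on the other it is double-bonded to C7, which bears one hydrogen and the cyano group. The alkene partner is methyl vinyl ether: C6 bears the methoxy group and one hydrogen, and C8 is the bare methylene end. C8-C6 drops to a single bond, the ylide's carbon-nitrogen double bond on the cyano side is drawn single in the product, and the formal charges are gone. The new five-membered ring runs through N9, C1, C6, C8 and C7. C7-C8 ties the cyano-bearing carbon to the alkene's methylene end, and C1-C6 ties the ylide's methylene end to the methoxy-bearing carbon. C6 and C7 are now stereocentres as drawn. On geometries from B3LYP-D3(BJ)/def2-SVP throughout: electronic energies in the gas phase, with barriers from the separated molecules. Between B3LYP-D3(BJ)/def2-SVP and B3LYP-D3(BJ)/def2-TZVP this step's barrier moves by +2.8 kcal/mol: from 3.7 kcal/mol to 6.5 kcal/mol. Among the 61 steps of its class computed alike the median move is +3.4 kcal/mol; between +2.9 kcal/mol and +4.0 kcal/mol lie eight of ten: this step lies under the lower end of that span. Take the barrier at B3LYP-D3(BJ)/def2-SVP of a next step computed alike and add the median of its class; the barrier at B3LYP-D3(BJ)/def2-TZVP should lie within 0.6 kcal/mol of that: the sum lay that near in eight of ten or more of the steps counted. Left as it stands, this step's 3.7 kcal/mol at B3LYP-D3(BJ)/def2-SVP lies 2.8 kcal/mol from its barrier at B3LYP-D3(BJ)/def2-TZVP; adding the median gives 7.1 kcal/mol and leaves 0.6 kcal/mol: within the allowance; the allowance is the longer of the span's two sides from the median, so a step beyond the end nearer the median can still lie within the allowance. This step is one of the 61 steps counted.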